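`C[C@@]1(S(C)(=O)=O)C[C@:7]2(C)[N:9]=[N:4][C@H:5]1[N:1]=[N:3]2>>C[C@@]1(S(C)(=O)=O)C[C:7](C)=[N:9][N:4]=[CH:5]1.[N:1]#[N:3]`

`CC1(C)C[C@@:7]2(C)[N:9]=[N:4][C@@H:5]1[N:1]=[N:3]2>>CC1(C)C[C:7](C)=[N:9][N:4]=[CH:5]1.[N:1]#[N:3]`

The two reactions drawn here belong to one class: read from left to right, each is a retro-Diels-Alder loss of dinitrogen from the bridged adduct of an azine and an alkene or allene.

One group separates the two structures: the methylsulfonyl member carries a methylsulfonyl group at the place where the methyl member carries a methyl group. That group stands on the ring carbon bonded directly to C5, and this carbon bears a further methyl group in both members. None of the bonds of this carbon breaks, which places the changed group next to a reacting atom and not on one. Each starting molecule is a bridged bicycle with C7 and C5 as its bridgeheads, joined by three bridges of two atoms each. One bridge is the double-bonded nitrogen pair N9 and N4, another the double-bonded nitrogen pair N1 and N3, and the third is the substituted carbon with a methylene group, which links to C7. C7 bears a methyl group and C5 a hydrogen. In both reactions C7-N3 and N1-C5 break, and no new bond forms between separate atoms. C7-N9 and C5-N4 each rise to a double bond, N4-N9 drops to a single bond, and N3-N1 becomes a triple bond. The products are dinitrogen, from N1 and N3, and a six-membered ring of C7, N9, N4, C5, the substituted carbon and the methylene group, with the changed group still in place.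

Every barrier below is computed at B3LYP-D3(BJ)/def2-SVP in the gas phase; no structure is optimised anew for the other kind of energy: geometries and harmonic frequencies are those of B3LYP-D3(BJ)/def2-SVP; a gap is called only where it is larger than 1.0 kcal/mol; for either member a barrier is the height above the reactant at its lowest located minimum; for the free energies every molecule counts as an ideal gas at 1 atm and 298.15 K.

In electronic energy one finds a barrier of 7.7 kcal/mol for the methylsulfonyl member and of 9.9 kcal/mol for the methyl member: the methylsulfonyl member has the lower barrier, by 2.2 kcal/mol.

For the methylsulfonyl member the barrier in free energy is 5.6 kcal/mol, for the methyl member it is 7.7 kcal/mol: the methylsulfonyl member has the lower barrier, by 2.1 kcal/mol.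

The change from electronic energy to free energy moves the methylsulfonyl member's barrier by -2.1 kcal/mol and the methyl member's by -2.2 kcal/mol; with its sign, as the methyl member's barrier less the methylsulfonyl member's, the gap reads +2.2 kcal/mol and then +2.1 kcal/mol: a move of 0.1 kcal/mol.

Across 416 counted pairs of 385 reactions in this class, barriers move by 2.2 kcal/mol in the median, gaps by 0.1 kcal/mol, each taken without its sign; in eight of ten pairs the gap moves by 0.3 kcal/mol at most; of the 71 pairs with a called gap in electronic energy the order is the same in free energy for 44, the other way round for none and too close to call for 27; this pair is among those counted.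

Turning to a further pair of the class, the estimate of the gap in free energy is the gap in electronic energy, to within 0.3 kcal/mol in eight cases of ten; against a gap's 0.1 kcal/mol, a barrier's own median move is 2.2 kcal/mol: twice as much or more; the 0.3 kcal/mol comes from the spread of the gaps' moves and says nothing of the error of the harmonic treatment.

Worked on this pair: a move of 0.1 kcal/mol, within the allowance of 0.3 kcal/mol; the order of the two holds, with the methylsulfonyl member the lower in electronic energy as in free energy.

How often such an estimate holds was counted on some computed cases of the class; for further cases it may hold less often.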